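`[H]/N=C1\[CH-:3][C@@H:6](C#N)[N+:8]1=C`

Bonds to be made and broken, note to self: C6-C3 and C6-N8, read off `[H]/N=C1\[CH-:3][C@@H:6](C#N)[N+:8]1=C>>[H]/N=C(\[CH:3]=[CH:6]\C#N)[N:8]=C`. In this step, as in every member of its class, a carbon-nitrogen bond breaks and a carbon-carbon single bond becomes a double bond; the members are steps that start from one molecule, all from a public data set and recomputed here. In the steps of one class the same bonds change and the same ones share an atom; the members have at most 10 non-hydrogen atoms. The reactant is one neutral molecule with two formal charges, minus on C3 and plus on N8. Its core is a four-membered ring: C3, C6, N8 and one unlabelled carbon. That unlabelled carbon sits between C3 and N8 and carries an exocyclic imine, a doubly bonded nitrogen with its one hydrogen. C3 bears one hydrogen and the minus charge. C6 is the stereocentre: it bears one hydrogen and the cyano group, and its other two bonds go to C3 and N8. N8 bears the plus charge, has three neighbours, and holds a methylene end through a double bond. C6-N8 breaks, which opens the ring. C6-C3 rises to a double bond. The product is an open chain with no formal charge: C3 and C6 are now alkene carbons with one hydrogen each, the cyano group stands trans to the unlabelled carbon across the new double bond, and N8 is neutral with two neighbours, the unlabelled carbon and the methylene carbon. Geometries from B3LYP-D3(BJ)/def2-SVP; on them electronic energies in the gas phase, barriers from the minimum at the reactant end of the path. 12.1 kcal/mol at B3LYP-D3(BJ)/def2-SVP, 14.4 kcal/mol at ωB97M-V/def2-TZVP: this step's barrier moves by +2.3 kcal/mol between the two. For that change the class's median is +2.2 kcal/mol over 87 steps computed alike; eight of ten lie between +0.6 kcal/mol and +4.3 kcal/mol; this step lies inside that span. What to allow for on a next step of this class computed alike: 2.1 kcal/mol around the barrier at B3LYP-D3(BJ)/def2-SVP with the class's median added, as in eight of ten or more of these steps. Taken as it is, this step's barrier at B3LYP-D3(BJ)/def2-SVP misses the one at ωB97M-V/def2-TZVP by 2.3 kcal/mol; adding the median gives 14.3 kcal/mol and leaves 0.1 kcal/mol: within the allowance. The 87 steps counted include this step.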